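`CC(=O)[CH:5]=[N+:6]=[N-:4].Fc1cc(F)cc(C[C:1]#[CH:9])c1>>CC(=O)[C@@H:5]1[N:6]=[N:4][C:1](Cc2cc(F)cc(F)c2)=[CH:9]1`

`[CH2:5]=[N+:6]=[N-:4].Fc1cc(F)cc(C[C:1]#[CH:9])c1>>Fc1cc(F)cc(C[C:1]2=[CH:9][CH2:5][N:6]=[N:4]2)c1`

One class holds both reactions shown: taken from left to right as drawn, either one is a 1,3-dipolar cycloaddition of a diazo compound to an alkyne.

In both the acetyl member and the hydrogen member the left-hand side holds the same alkyne, with a triple bond C9-C1: C9 is its terminal carbon and bears a hydrogen, and C1 bears a methylene carbon that links it to a difluorophenyl ring. The other molecule on the left-hand side is a diazo compound with the chain C5, N6, N4, drawn with a double bond C5-N6, a double bond N6-N4, a positive formal charge on N6 and a negative formal charge on N4. Each right-hand side is one molecule, a five-membered ring of C5, N6, N4, C1 and C9, and it carries no formal charges. The bonds that the right-hand side has and the left-hand side has not are the same in both members: C5-C9 and N4-C1, two new bonds that close the ring. No link between two atoms is gone. C5-N6 drops to a single bond, and C9-C1 is a double bond on the right-hand side. The one group that is changed stands on C5, an atom whose bonds change. In the acetyl member C5 bears an acetyl group and a hydrogen on the left-hand side, and on the right-hand side it bears the same two as a ring carbon, drawn as a stereocentre. In the hydrogen member a second hydrogen stands in the place of that acetyl group on C5, on each side.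

A reaction energy is, for both members, the difference between the separate, relaxed molecules of the two sides, left-hand side subtracted from right-hand side; the reaction energies compared are electronic ones, for the gas phase; the same structures, those optimised at B3LYP-D3(BJ)/def2-SVP, are used at both levels; a difference of 1.0 kcal/mol or less is too close to call; above that, the lower reaction energy is the more negative or less positive one.

The reaction energies at M06-2X/def2-TZVP are -44.1 kcal/mol (the acetyl member) and -53.9 kcal/mol (the hydrogen member): a difference of 9.8 kcal/mol, and the hydrogen member lies lower.

At ωB97M-V/def2-TZVP the reaction energy of the acetyl member is -49.8 kcal/mol and that of the hydrogen member -58.5 kcal/mol: a difference of 8.7 kcal/mol, and the hydrogen member lies lower.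

On paper, the hydrogen member's reaction forwards and the acetyl member's backwards add up to an exchange, whose energy is the hydrogen member's reaction energy less the acetyl member's.

The shifts from M06-2X/def2-TZVP to ωB97M-V/def2-TZVP are -5.7 kcal/mol (the acetyl member) and -4.6 kcal/mol (the hydrogen member); with its sign, the difference is -9.8 kcal/mol before and -8.7 kcal/mol after the change, 1.1 kcal/mol apart.

From 491 reactions of this class 566 pairs were formed and counted: a reaction energy shifts by 5.2 kcal/mol in the median, a difference by 0.4 kcal/mol (sizes only); eight in ten differences change by 0.7 kcal/mol at most; ranking is possible at M06-2X/def2-TZVP for 446 pairs: at ωB97M-V/def2-TZVP the ranking comes out the same in 436, opposite in none, too close to call in 10; this pair is one of the pairs counted for the class.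

For a pair of the class that was not counted, the difference at ωB97M-V/def2-TZVP can be put equal to the one at M06-2X/def2-TZVP, a rule that is off by 0.7 kcal/mol or less eight times out of ten; of the 446 ranked pairs the ranking survives in 436; for a single reaction energy the median shift is 5.2 kcal/mol: at least twice a difference's 0.4 kcal/mol; what is measured is the change of level, not the error of either level.

In this pair the difference changes by 1.1 kcal/mol, outside the rule's 0.7 kcal/mol; the ranking is the same both times: the hydrogen member lies lower at M06-2X/def2-TZVP and at ωB97M-V/def2-TZVP.

How often such an estimate holds was counted on some computed cases of the class; for further cases it may hold less often.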